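Notes to self on the imidate step, so I can find my way back into it later. The reaction as drawn: `FC(F)(F)[C:7]([O:9][C@@H:6](c1cccc(Cl)c1)[CH:4]=[CH2:2])=[NH:5]>>FC(F)(F)[C:7](=[O:9])[NH:5][CH2:2]/[CH:4]=[CH:6]\c1cccc(Cl)c1`. Start at C7: it carries the trifluoromethyl group, a double bond to N5 and a single bond to O9. N5 has one hydrogen. O9 leads on to C6, which bears a hydrogen, the phenyl ring with its chlorine, and the vinyl unit: C4, then C2, a methylene end.

Now compare the two sides. N5-C2 forms and O9-C6 breaks. C7-O9 rises to a double bond and N5-C7 drops to a single bond. C6-C4 rises to a double bond and C4-C2 drops to a single bond. C7 ends as the amide carbon, with the trifluoromethyl group still on it, and the ring stays on C6, now an alkene carbon. The step drawn here, read from left to right, is a [3,3]-sigmatropic rearrangement of an allylic imidate to an amide (the Overman type). In the calculation the reacting atoms form a ring of six atoms at the saddle point, a chair.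

So, what do I need to pin down? How high is this saddle point above the imidate? What number stands there once the kind of energy changes? How far does it move with the level on the same geometries, and how far with the medium?

Convention for these notes: energies are given in electronic energy at ωB97M-V/def2-TZVP//B3LYP-D3(BJ)/def2-SVP in the gas phase and a barrier is counted from the reactant at its lowest located minimum, unless something else is named. On that footing the step has a barrier of 36.1 kcal/mol at ωB97M-V/def2-TZVP//B3LYP-D3(BJ)/def2-SVP in the gas phase, in electronic energy, above the reactant at its lowest located minimum.

Now up the ladder of energy kinds. The next rung is a barrier of 35.1 kcal/mol at ωB97M-V/def2-TZVP//B3LYP-D3(BJ)/def2-SVP in the gas phase, in electronic energy with zero-point energy, above the reactant at its lowest located minimum. Then stands a barrier of 34.6 kcal/mol at ωB97M-V/def2-TZVP//B3LYP-D3(BJ)/def2-SVP in the gas phase, in enthalpy, above the reactant at its lowest located minimum. Then comes a barrier of 36.9 kcal/mol at ωB97M-V/def2-TZVP//B3LYP-D3(BJ)/def2-SVP in the gas phase, in free energy (harmonic, 1 atm), above the reactant at its lowest located minimum. Changing the standard state gives a barrier of 36.9 kcal/mol at ωB97M-V/def2-TZVP//B3LYP-D3(BJ)/def2-SVP in the gas phase, in free energy (harmonic, 1 M), above the reactant at its lowest located minimum.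

The treatment of low modes after Grimme places each vibration's entropy between that of a harmonic oscillator and that of a free rotor, the softer the vibration the closer to the rotor, while zero-point energy and enthalpy stay harmonic. That treatment gives a barrier of 36.1 kcal/mol at ωB97M-V/def2-TZVP//B3LYP-D3(BJ)/def2-SVP in the gas phase, in free energy (low modes after Grimme, 1 atm), above the reactant at its lowest located minimum. With the standard state changed as well, the step has a barrier of 36.1 kcal/mol at ωB97M-V/def2-TZVP//B3LYP-D3(BJ)/def2-SVP in the gas phase, in free energy (low modes after Grimme, 1 M), above the reactant at its lowest located minimum.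

Next, the same geometries at other levels. Keeping the structures of the saddle point and of the minima on both sides as B3LYP-D3(BJ)/def2-SVP gave them, the barrier in electronic energy above the reactant at its lowest located minimum in the gas phase is 29.6 kcal/mol at B3LYP-D3(BJ)/def2-SVP, 27.8 kcal/mol at B3LYP-D3(BJ)/6-31G(d), 37.8 kcal/mol at M06-2X/6-31G(d), 37.7 kcal/mol at M06-2X/def2-TZVP and 36.1 kcal/mol at ωB97M-V/def2-TZVP. Each shift against the level of the geometries gets its own line here. From B3LYP-D3(BJ)/def2-SVP to B3LYP-D3(BJ)/6-31G(d)//B3LYP-D3(BJ)/def2-SVP the barrier, counted from the reactant at its lowest located minimum, falls by 1.8 kcal/mol; both barriers are in electronic energy in the gas phase. Next, from B3LYP-D3(BJ)/def2-SVP to M06-2X/6-31G(d)//B3LYP-D3(BJ)/def2-SVP the barrier, counted from the reactant at its lowest located minimum, rises by 8.2 kcal/mol; both barriers are in electronic energy in the gas phase. And from B3LYP-D3(BJ)/def2-SVP to M06-2X/def2-TZVP//B3LYP-D3(BJ)/def2-SVP the barrier, counted from the reactant at its lowest located minimum, rises by 8.1 kcal/mol; both barriers are in electronic energy in the gas phase.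

Last comes the medium, with two continuum models for each of two solvents. At B3LYP-D3(BJ)/def2-SVP, in electronic energy, a conductor-like polarizable continuum model of toluene in place of the gas phase lowers the barrier, counted from the reactant at its lowest located minimum, by 1.2 kcal/mol. Next, at B3LYP-D3(BJ)/def2-SVP, in electronic energy, the SMD (solvation model based on density) continuum model of toluene in place of the gas phase lowers the barrier, counted from the reactant at its lowest located minimum, by 1.6 kcal/mol. In the second solvent, at B3LYP-D3(BJ)/def2-SVP, in electronic energy, a conductor-like polarizable continuum model of acetonitrile in place of the gas phase lowers the barrier, counted from the reactant at its lowest located minimum, by 2.3 kcal/mol. Then, at B3LYP-D3(BJ)/def2-SVP, in electronic energy, the SMD (solvation model based on density) continuum model of acetonitrile in place of the gas phase lowers the barrier, counted from the reactant at its lowest located minimum, by 2.9 kcal/mol.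

That leaves the far side of the path, the amide. The step has a reaction energy of -17.9 kcal/mol at ωB97M-V/def2-TZVP//B3LYP-D3(BJ)/def2-SVP in the gas phase, in electronic energy, between the minima at the two ends of the path. It shows a reaction energy of -22.3 kcal/mol at B3LYP-D3(BJ)/def2-SVP in the gas phase, in electronic energy, between the minima at the two ends of the path.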